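In the ethyl member the ylide `[CH2-:2]/[N+:5](C)=[CH:9]\CC` carries an ethyl group on C9, which is double bonded to N5; N5 bears a methyl group and a formal positive charge, and C2 is a methylene end with a formal negative charge. The alkyne `[CH:1]#[C:6]c1ccco1` has a furan ring on C6 and a hydrogen on C1. The reaction as drawn is `CC/[CH:9]=[N+:5](/C)[CH2-:2].c1coc([C:6]#[CH:1])c1>>CC[C@@H:9]1[N:5](C)[CH2:2][CH:1]=[C:6]1c1ccco1`: C9-C6 and C2-C1 form, and a ring of five atoms closes. The acetyl member `[CH2-:2]/[N+:5](C)=[CH:9]\[C:8](C)=O` differs in one group: an acetyl group stands on C9 in place of the ethyl group, on an atom that gains a bond.

The forecaster expected the filled orbital of the ylide to mix chiefly with the empty orbital of the alkyne. It reasoned that whatever raised that filled orbital would lower the barrier. The ethyl group should do this by inductive donation. The forecaster argued that the acetyl carbonyl would delocalize the negative charge of the dipole and make C9 a poorer nucleophile. It reasoned as well that distorting C9 at the transition state would cost part of this conjugation. The forecaster concluded that the ethyl member would have the lower barrier and guessed the size of the gap.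

The level is ωB97M-V/def2-TZVP//B3LYP-D3(BJ)/def2-SVP in the gas phase, the energies are given in electronic energy and a barrier is counted from the separated molecules, unless something else is named. The blind forecast that the ethyl member would have the lower barrier holds: the barrier in electronic energy above the separated molecules at ωB97M-V/def2-TZVP//B3LYP-D3(BJ)/def2-SVP in the gas phase for the ethyl member, -0.3 kcal/mol, is lower than that for the acetyl member, 3.5 kcal/mol. Concerning the size of the difference, the blind forecast of 3.0 kcal/mol for the gap by which the ethyl member would lie below the other, both barriers taken in electronic energy above the separated molecules at ωB97M-V/def2-TZVP//B3LYP-D3(BJ)/def2-SVP in the gas phase, came out 0.8 kcal/mol too small, which counts as a hit. In the calculation, the barrier in electronic energy above the separated molecules at ωB97M-V/def2-TZVP//B3LYP-D3(BJ)/def2-SVP in the gas phase of the ethyl member lies 3.8 kcal/mol below that of the acetyl member.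

The bond orders are of Wiberg's kind, in the IAO basis and the charges are IAO charges, at B3LYP-D3(BJ)/def2-SVP. The transition state is early in both members. The place to start is the changed carbon, with its new bond to C6. C9-C6 at the transition state of the acetyl member, 2.69 Å, is longer than that bond at the transition state of the ethyl member, 2.65 Å. At the other end of the ylide, C2 meets C1, and there C2-C1 at the transition state of the acetyl member, 2.25 Å, is shorter than that bond at the transition state of the ethyl member, 2.41 Å. The same two bonds can also be read within each member: C9-C6 at the transition state of the acetyl member, 2.69 Å, is longer than C2-C1, 2.25 Å, while C2-C1 at the transition state of the ethyl member, 2.41 Å, is shorter than C9-C6, 2.65 Å.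

Charges on the reacting carbons come next. On the ylide side, the charge on C9 at the transition state of the acetyl member, -0.20 e, is more negative than that at the transition state of the ethyl member, -0.11 e, and the charge on C2 at the transition state of the ethyl member, -0.32 e, is more negative than that at the transition state of the acetyl member, -0.21 e. On the alkyne side, the charge on C6 at the transition state of the ethyl member, -0.10 e, is more negative than that at the transition state of the acetyl member, -0.06 e, and the charge on C1 at the transition state of the acetyl member, -0.21 e, and that at the transition state of the ethyl member, -0.22 e, are about the same.

The step ends at the products `CC[C@H]1C(c2ccco2)=CCN1C` and `CC(=O)[C@H]1C(c2ccco2)=CCN1C`, where the reaction energy in electronic energy between the separate, relaxed molecules of the two sides at ωB97M-V/def2-TZVP//B3LYP-D3(BJ)/def2-SVP in the gas phase for the ethyl member, -88.3 kcal/mol, is lower than that for the acetyl member, -75.2 kcal/mol. For the same pair, the barrier in electronic energy above the separated molecules at B3LYP-D3(BJ)/def2-SVP in the gas phase for the acetyl member, -1.0 kcal/mol, is higher than that for the ethyl member, -4.0 kcal/mol.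

Does the C2-C1 distance at the transition state go along with the barrier here?

In this pair the lower barrier in electronic energy above the separated molecules at ωB97M-V/def2-TZVP//B3LYP-D3(BJ)/def2-SVP in the gas phase goes with the longer C2-C1 distance at the transition state.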